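`COc1cccc(-c2cc[c:5]([N:8]=[N+:3]=[N-:7])[n:4]c2)c1`

As drawn, the azido group sits on C5, a carbon of a pyridine ring, and the ring nitrogen N4 is the direct neighbour of C5. The azido chain runs N8, N3, N7: N8 is the atom bonded to C5, N3 is the central atom with the formal positive charge, and N7 is the terminal atom with the formal negative charge. On its other side C5 is bonded to a ring carbon that bears a hydrogen, and the second neighbour of N4 is also a ring carbon that bears a hydrogen. Neither of these two carbons carries a substituent. The one other substituent on the pyridine ring is a methoxyphenyl group, attached at the ring carbon para to C5. One ring carbon separates that position from N4. On the benzene ring, the methoxy group stands meta to the bond that joins the two rings. Neither group is bonded to a reacting atom.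

The step involves a single molecule: `COc1cccc(-c2cc[c:5]([N:8]=[N+:3]=[N-:7])[n:4]c2)c1>>COc1cccc(-c2cc[c:5]3[n:8][n:3][n:7][n:4]3c2)c1`. The terminal atom N7 meets the ring nitrogen N4, and the new N4-N7 bond forms. A ring closes through C5, N8, N3, N7 and N4. C5-N8 and N3-N7 stay bonded and become bonds of the new ring. As drawn, no bond breaks and no atom leaves.

The product `COc1cccc(-c2cc[c:5]3[n:8][n:3][n:7][n:4]3c2)c1` has a five-membered ring of four nitrogens and one carbon, fused to the six-membered ring of the former pyridine. The two rings share the bond between C5 and N4. The formal charges of the azido group are gone. The methoxyphenyl group stays on the same carbon, para to C5, and the methoxy group stays meta on its benzene ring. What the drawings fix is the connectivity at the two ends of the step.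

For this reaction's class there is a card, counted over 53 reactions that we computed ourselves; as drawn, each is an azide-tetrazole ring closure, and each has a path that joins its two ends; all of them start from a 2-azidopyridine with a group at position 5. Energies are electronic energies at ωB97M-V/def2-TZVP//B3LYP-D3(BJ)/def2-SVP in the gas phase; a barrier counts from the minimum at the reactant end of the path. Eight of ten barriers of the card lie between 19.9 kcal/mol and 20.5 kcal/mol; the median is 20.2 kcal/mol. Tried on its own members, each left out in turn, the median of the others misses the calculated barrier by 0.2 kcal/mol on the mean; 100% of these estimates lie within two kcal/mol. For this reaction the estimate, the median of the other members, is 20.2 kcal/mol. The calculation gives a barrier of 20.1 kcal/mol. This barrier lies inside the span in which eight of ten of the card's barriers lie. The estimate is 0.1 kcal/mol too high; this miss is about as large as the card's mean error, 0.2 kcal/mol. At the saddle point, for N4-N7 the card's middle eight tenths run from 1.97 Å to 1.98 Å, the card's estimate is 1.98 Å, the calculated length 1.98 Å. By how far its bonds have changed, this is an early transition state.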